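What could the forecaster see? It had the drawn structures, the two bonds marked as changing, the level and the medium; every energy, distance and charge of the calculation stayed hidden from it. The step it looked at is this: `CCCS(=O)(=O)[N:1]=[S@:5](C)[CH2:7][CH:8]=[CH2:6]>>CCCS(=O)(=O)[N:1]([CH2:6][CH:8]=[CH2:7])[S:5]C`. The step drawn here, read from left to right, is a [2,3] rearrangement of an allyl sulfilimine to an N-allyl sulfenamide. In the reactant, N1 carries the propylsulfonyl group and a double bond to S5; S5 also carries a methyl group and the allyl chain through C7. C6-N1 forms and C7-S5 breaks, N1-S5 and C6-C8 each drop to a single bond, and C8-C7 rises to a double bond.

What has to be known about this step? Three things: how high the climb is, how long the two changing bonds are at the saddle point, and where on the path that saddle point lies. The forecaster reasoned that the carbon-sulfur bond to the allyl chain was labile and that the new carbon-nitrogen bond would be strong. It concluded that the step should release energy, and that the transition state should resemble the reactant. At that point C6-N1 should still be long, and C7-S5 should be stretched only moderately. The labile bond should ease the climb, and the sulfonyl group on N1 should hold the barrier up by making the nitrogen a weaker nucleophile.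

Each of those questions now needs a number. Unless something else is named, an energy here is an electronic energy at ωB97M-V/def2-TZVP on geometries from B3LYP-D3(BJ)/def2-SVP in the gas phase and a barrier is counted from the minimum at the reactant end of the path. How far apart do the two ends of the path lie? The calculation arrives at a reaction energy of -15.0 kcal/mol at ωB97M-V/def2-TZVP//B3LYP-D3(BJ)/def2-SVP in the gas phase, in electronic energy, between the minima at the two ends of the path. And how high is the climb, and how much does the answer depend on the method? One set of structures, the saddle point and the minima on both sides as optimised at B3LYP-D3(BJ)/def2-SVP, gives a barrier in electronic energy above the minimum at the reactant end of the path in the gas phase of 9.5 kcal/mol at B3LYP-D3(BJ)/def2-SVP, 9.7 kcal/mol at B3LYP-D3(BJ)/6-31G(d), 14.3 kcal/mol at M06-2X/6-311+G(d,p), 18.1 kcal/mol at M06-2X/def2-TZVP and 19.2 kcal/mol at ωB97M-V/def2-TZVP. The blind forecast of 19.0 kcal/mol for the barrier in electronic energy above the minimum at the reactant end of the path at ωB97M-V/def2-TZVP//B3LYP-D3(BJ)/def2-SVP in the gas phase turned out 0.2 kcal/mol too low, which counts as a hit.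

What motion carries the molecule over the saddle point? The optimised structure has a single imaginary frequency of 237i cm-1. Of the stretching of the two forming and breaking bonds in the imaginary mode, C6-N1 makes up 60%.

What does the new bond look like on its way? The path closes with a C6-N1 distance of 1.48 Å at the product end of the path, and the saddle point has a C6-N1 distance of 2.33 Å at the transition state. The forecast of 2.15 Å for C6-N1 turned out 0.18 Å too short. And the bond that breaks? It starts out with a C7-S5 distance of 1.89 Å at the reactant end of the path, and the saddle point has a C7-S5 distance of 2.40 Å at the transition state. The forecast of 2.30 Å for C7-S5 turned out 0.10 Å too short, which counts as a hit.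

Distances leave one thing open, and bond orders and charges can speak to it. Charges are IAO charges and bond orders are Wiberg bond orders in the IAO basis, at B3LYP-D3(BJ)/def2-SVP. The saddle point has a C6-N1 bond order of 0.29 at the transition state and a C7-S5 bond order of 0.38. In the allyl chain stand a C8-C7 bond order of 1.43 and a C6-C8 bond order of 1.53. Where has the charge gone on the way there? Here the calculation places S5 with a charge of 0.87 e at the reactant end of the path and N1 with a charge of -0.99 e. It then places S5 with a charge of 0.55 e at the transition state and N1 with a charge of -0.82 e. So where on the path does the saddle point lie? C6-N1 has made 28% of its change in bond order, and C7-S5 has made 53% of its change in bond order. On average the two forming and breaking bonds stand at 41% of their change in bond order, and the structure has a synchronicity of 0.69 at the transition state. The blind forecast that the transition state would be early does not hold: the saddle point is central.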